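The forecaster could see the two structures, the bonds that change, the level and the medium. It could see no number of the calculation. I begin at the same place. Here is the step as drawn: `C[C:9](=[O:3])/[CH:2]=[CH:4]/Cl.C[C:7](C)=[CH:5]c1ccco1>>C[C:9]1=[CH:2][C@@H:4](Cl)[C@@H:5](c2ccco2)[C:7](C)(C)[O:3]1`.

As drawn, from left to right, this step is a hetero-Diels-Alder reaction of a heterodiene with an alkene.

I fix the names: partner A is `C[C:9](=[O:3])/[CH:2]=[CH:4]/Cl`, which bears C2, O3, C4 and C9, and partner B is `C[C:7](C)=[CH:5]c1ccco1`, which bears C5 and C7. I read the drawing atom by atom. C9 carries a methyl group and the oxygen O3. C4 carries the chlorine. C5 carries a furan ring. C7 carries two methyl groups. C4-C5 forms and O3-C7 forms. As drawn, C2-C9 rises to a double bond, and C4-C2, C9-O3 and C5-C7 each drop to a single bond. The new ring holds six atoms: O3, C9, C2, C4, C5 and C7.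

Now the forecaster's reasoning, in short. The forecaster reasoned that the carbonyl and the chlorine would make partner A electron-poor. It reasoned that the furan ring and the two methyl groups would make partner B electron-rich. The forecaster concluded that the frontier orbitals should match well and that the barrier should be held down. The forecaster expected the two new bonds to form very unequally. It reasoned that C5 should attack C4 and that this carbon-carbon bond should lead. It reasoned that charge would then collect on C7 and that O3 would close onto it only afterward. The forecaster judged oxygen to be a weak donor toward a tertiary centre. So the carbon-oxygen bond should trail the carbon-carbon one and should stay the longer of the two at the saddle point. The forecaster concluded that the transition state should be early since one bond would be partly formed and the other barely begun.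

Now the calculation. The path runs in one stage. I go to the saddle point and take the carbon-carbon bond. The optimised structure has C4-C5 at 2.11 Å at the transition state. The forecast of 2.05 Å for C4-C5 proved 0.06 Å too short, which counts as a hit. The product end shows C4-C5 at 1.55 Å at the product end of the path.

Next, the carbon-oxygen bond. Here the saddle point has O3-C7 at 2.02 Å at the transition state. For this distance, the forecast of 2.60 Å for O3-C7 proved 0.58 Å too long. The guess that the carbon-oxygen bond would stay the longer of the two at the saddle point does not hold: it is the shorter. The product end shows O3-C7 at 1.44 Å at the product end of the path.

I want bond orders and charges now. Charges are IAO charges and bond orders are Wiberg bond orders in the IAO basis, at B3LYP-D3(BJ)/def2-SVP. Inside partner A I find a bond order of 1.38 for C2-C9 at the transition state, a bond order of 1.36 for C4-C2 and a bond order of 1.42 for C9-O3. Inside partner B I find a bond order of 1.30 for C5-C7. Then the two new bonds. The bond order of O3-C7 at the transition state, 0.35, is smaller than that of C4-C5, 0.43. C4-C5 has made 45% of its change in bond order at the transition state, and O3-C7 has made 39% of its change in bond order. The two forming bonds have made 42% of their change in bond order on average, with a synchronicity of 0.93 at the transition state. The two bonds form more evenly than the forecaster expected. As for where the saddle point sits on the path, the blind forecast that the transition state would be early does not hold: the transition state is central.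

Next I track the electrons between the partners. Partner A has taken up 0.20 e of charge at the transition state, and partner B has given up 0.20 e of charge at the transition state. O3 has -0.43 e on O3 at the reactant end of the path and then -0.46 e on O3 at the transition state.

Energies are what remain. Unless the sentence names something else, read every energy as electronic energy at ωB97X-D/def2-SVP on geometries from B3LYP-D3(BJ)/def2-SVP in the gas phase and every barrier as measured from the complex of the two partners. I take the cost of reshaping the partners. The electronic distortion energy of partner B at B3LYP-D3(BJ)/def2-SVP in the gas phase, 16.2 kcal/mol, is smaller than that of partner A, 19.2 kcal/mol. Against that stands an electronic interaction energy of -19.6 kcal/mol between the two distorted partners at the transition state at B3LYP-D3(BJ)/def2-SVP in the gas phase. Across the path I note a -23.5 kcal/mol reaction energy between the minima at the two ends of the path, in electronic energy at ωB97X-D/def2-SVP//B3LYP-D3(BJ)/def2-SVP in the gas phase.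

Now the height of the saddle point. I note a barrier that comes to 15.9 kcal/mol above the separated molecules, in electronic energy at B3LYP-D3(BJ)/def2-SVP in the gas phase. Then comes a barrier that comes to 29.4 kcal/mol above the complex of the two partners, in electronic energy at ωB97X-D/def2-SVP//B3LYP-D3(BJ)/def2-SVP in the gas phase. The blind forecast of 17.5 kcal/mol for the barrier in electronic energy above the complex of the two partners at ωB97X-D/def2-SVP//B3LYP-D3(BJ)/def2-SVP in the gas phase proved 11.9 kcal/mol too low.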